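Two bonds have to be made in `O=[C:7]=[C:6](F)F.COC(=O)[C:3]#[C:4]C(C)(C)C>>COC(=O)[C:3]1=[C:4](C(C)(C)C)[C:6](F)(F)[C:7]1=O`: C6-C4 and C7-C3. As drawn, from left to right, this step is a [2+2] cycloaddition of a ketene with an alkyne to a cyclobutenone. The left side holds two separate molecules. One of them, `O=[C:7]=[C:6](F)F`, is a ketene, and its carbon-carbon double bond is C6-C7, with C7 as the carbonyl carbon and C6 as the terminal carbon. The other, `COC(=O)[C:3]#[C:4]C(C)(C)C`, is an alkyne with an internal triple bond, C3-C4, and neither alkyne carbon bears a hydrogen atom. The right side holds the single molecule `COC(=O)[C:3]1=[C:4](C(C)(C)C)[C:6](F)(F)[C:7]1=O`, which contains a four-membered ring. C6-C7 drops to a single bond in it. C3-C4, drawn triple on the left, is drawn double on the right. The new bond C6-C4 joins the ketene carbon that carries two fluorine atoms to the alkyne carbon that carries a tert-butyl group. The new bond C7-C3 joins the carbonyl carbon to the alkyne carbon that carries a methyl ester group. The drawing pairs the ends in this one way; the opposite pairing, with the fluorine-bearing carbon on the ester-bearing carbon, is a different product and is not the one drawn. Every atom of both molecules stands in the product. Energies, geometries and harmonic frequencies alike come from B3LYP-D3(BJ)/def2-SVP, gas phase; the class is one in which two molecules become one; both reaction energies are taken between the separate, relaxed molecules of the two sides, the reactant side's energy being taken off the product side's. The correction of this step is +3.9 kcal/mol: its reaction energy is -76.9 kcal/mol in electronic energy and -73.0 kcal/mol with zero-point energy. The correction is a change in zero-point energy, the energy that every vibration keeps even at absolute zero: two molecules end as one, so free motion has turned into further vibrations, and the product side holds more zero-point energy. Whatever the class, over 30,156 computed steps in which two molecules become one, the largest with 28 non-hydrogen atoms, the median correction is +4.5 kcal/mol, four in five from +3.4 kcal/mol to +5.6 kcal/mol; so the rule by the count of molecules reads, for a step of no known class: its electronic reaction energy plus 4.5 kcal/mol, with 1.1 kcal/mol as the margin. That margin comes from the classes counted, most of them cycloadditions, and holds less often outside them. Narrowed to this class (108 counted steps) the median correction is +3.9 kcal/mol and four in five fall between +3.4 kcal/mol and +5.1 kcal/mol; this step's own correction lies inside that range. To estimate the reaction energy with zero-point energy of a further step of this class, add 3.9 kcal/mol to its electronic reaction energy and allow a margin of 1.2 kcal/mol (how far that range reaches from its median: at least four in five of the counted steps stay within that margin); the two margins come from how far the corrections scatter; the error of the level itself is in neither. Worked on this step, the rule by the count of molecules gives -72.4 kcal/mol; the calculation has -73.0 kcal/mol; the two lie 0.6 kcal/mol apart, inside the count's margin of 1.1 kcal/mol. The class's rule on this step: -76.9 kcal/mol plus 3.9 kcal/mol gives -73.0 kcal/mol, which is the computed value to the tenth; the nearer estimate is the class's.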